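Student: Along the path of this selenium step, how far have the bonds come at the saddle point, and does the step stand with the others of its class?

Tutor: Start at the reactant end of the path, before any bond has started to change, and read the reaction as drawn: `COC(OC)[CH2:1][CH2:2][Se@:6](C)=[O:3]>>COC(OC)[CH:1]=[CH2:2].C[Se:6][OH:3]`. As drawn, from left to right, this step is a selenoxide syn elimination.

Take the reactant, `COC([CH2:1][CH2:2][Se@:6](C)=[O:3])OC`, atom by atom. At one end of a short chain stands a carbon that bears two methoxy groups and one hydrogen. That carbon is joined to C1, a methylene carbon, and C1 is joined to C2, a second methylene carbon. C2 is joined to Se6. Selenium carries a methyl group as well, and O3 is drawn with a double bond to it. The structure is drawn with a defined configuration at Se6. H1 is one of the two hydrogens on C1.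

Now look at the right-hand side, where there are two molecules. One of them, `[CH2:2]=[CH:1]C(OC)OC`, holds the carbon skeleton: C1 and C2 are joined by a double bond, C2 is a methylene end, and C1 carries the carbon with the two methoxy groups. The other, `C[Se:6][OH:3]`, holds Se6, still bearing its methyl group and joined to O3 by a single bond, and O3 now carries the former H1.

Comparing the two sides gives the bonds that change. H1-O3 forms. H1-C1 breaks. C2-Se6 breaks. C1-C2 rises to a double bond. So two bonds break and one forms, and C1-C2 counts in neither. H1 passes from carbon to oxygen, and selenium parts from C2, taking O3 with it.

Here is what stands at the reacting atoms. C1 bears the carbon with the two methoxy groups and one further hydrogen beside H1. C2 bears two hydrogens. Se6 bears its methyl group. The methyl group on Se6 and the two methoxy groups keep all their bonds as drawn from one side to the other.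

A bond's progress is the share made of its change in Wiberg bond order from end to end of the path; the energies, electronic, in the gas phase, at B3LYP-D3(BJ)/def2-SVP, count from the minimum at the reactant end of the path. 19.2 kcal/mol is the barrier, -8.2 kcal/mol the reaction energy. The saddle point has H1-O3 at 1.27 Å (bond order 0.42), H1-C1 at 1.34 Å (bond order 0.47) and C2-Se6 at 2.46 Å (bond order 0.48). 48%: so far, on the mean, the three forming and breaking bonds have come at the saddle point; over 35 steps of the class, computed alike, the median is 46%, and the middle eight tenths run from 44% to 48%: this step lies at the upper edge of that span, within a point of its end. Up to a reaction energy of -6.7 kcal/mol, their median, these steps make up the more downhill half, with saddle points at a median of 46%; the other half at 47%: within a point of each other: in this class the two halves do not part; this step is of the more downhill half. Beside two other classes computed alike, from the most downhill on, each with its median reaction energy and the median of how far the bonds have come at its saddle points: 120 steps of the kind a 1,3-dipolar cycloaddition of a nitrile oxide to an alkyne: -76.2 kcal/mol, 18%; this step's own class, 35 steps: -6.7 kcal/mol, 46%; 97 steps of the kind a [1,5]-sigmatropic shift of an acyl group around a cyclopentadiene ring: -1.7 kcal/mol, 50%. A next step of this step's class has 2 points to allow for around the class's median: eight of ten or more of its steps keep within that.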